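Bonds to make in `[CH:8]#[N+:2][S-:6].CO/[CH:5]=[CH:1]/C=O>>CO[C@H:5]1[CH:8]=[N:2][S:6][C@@H:1]1C=O`: C8-C5 and S6-C1, and to break outright: none. As drawn, from left to right, this step is a 1,3-dipolar cycloaddition of a nitrile sulfide to an alkene.

The left-hand molecule, `[CH:8]#[N+:2][S-:6]`, is a chain of three heavy atoms. C8 carries one hydrogen and a triple bond to N2, N2 carries the formal plus charge, and S6, at the other end of the chain, carries the formal minus charge. The two ends of that chain, C8 and S6, are the atoms that pick up new bonds, and N2 in the middle gets no new partner. The right-hand molecule, `CO/[CH:5]=[CH:1]/C=O`, has its double bond between C5 and C1, and each of these two carbons has one hydrogen. C5 carries a methoxy group through its oxygen. C1 carries an aldehyde group through the aldehyde carbon. As drawn, those two groups stand trans across the double bond. The pairing of ends is definite in the drawing: C8 goes to the methoxy-bearing C5, and S6 goes to the aldehyde-bearing C1. C5-C1 drops to a single bond. C8-N2 is drawn triple on the left and double on the right, and the bond between nitrogen and sulfur is drawn single on both sides.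

The product, `CO[C@H:5]1[CH:8]=[N:2][S:6][C@@H:1]1C=O`, has one new five-membered ring of sulfur, nitrogen and three carbons. Neither N2 nor S6 bears a formal charge there. C5 and C1 are now drawn as stereocentres, C5 with its methoxy group and C1 with its aldehyde group and the new link to S6.

Geometries from B3LYP-D3(BJ)/def2-SVP; on them electronic energies in the gas phase, barriers from the separated molecules. +3.2 kcal/mol: by so much this step's barrier moves from B3LYP-D3(BJ)/def2-SVP, 6.2 kcal/mol, to B3LYP-D3(BJ)/def2-TZVP, 9.4 kcal/mol. Among the 453 steps of its class computed alike the median move is +3.0 kcal/mol; between +2.2 kcal/mol and +4.1 kcal/mol lie eight of ten: this step lies inside that span. A next step of this class computed alike: its barrier at B3LYP-D3(BJ)/def2-SVP plus the class's median, give or take 1.1 kcal/mol, is what to expect at B3LYP-D3(BJ)/def2-TZVP: it held in eight of ten or more of these steps. Tried on this step: 9.2 kcal/mol expected, 9.4 kcal/mol found at B3LYP-D3(BJ)/def2-TZVP: off by 0.2 kcal/mol, inside the allowance.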